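`C[C:4]([CH3:1])=[CH:5]/[CH:2]=[N:7]/C(F)F>>C[C:4](=[CH2:1])/[CH:5]=[CH:2]\[NH:7]C(F)F`

`C[C:4]([CH3:1])=[CH:5]/[CH:2]=[N:7]/C1CC1>>C[C:4](=[CH2:1])/[CH:5]=[CH:2]\[NH:7]C1CC1`

Read from left to right, both reactions drawn here are of one class: each is a [1,5] sigmatropic shift of hydrogen from a methyl group, cis to the imine carbon and facing the lone pair of nitrogen, to the nitrogen of a 1-azadiene, giving a dienamine.

The single change between the two structures is the group on N7: a difluoromethyl group in the difluoromethyl member, and a cyclopropyl group, a three-membered carbon ring, in the cyclopropyl member. N7 is itself a reacting atom: the group sits directly on an atom that gains a bond, and none of the group's own bonds form or break. Each reactant is an imine: N7 is double-bonded to C2, C2 is bonded to C5, and C5 is double-bonded to C4, which bears two methyl groups. One of these methyl groups is C1, the carbon that carries H1. In both reactions H1-N7 forms and H1-C1 breaks. C1-C4 rises to a double bond, C4-C5 drops to a single bond, C5-C2 rises to a double bond and C2-N7 drops to a single bond. Each product is a dienamine: N7 bears the former H1 and the group it carried in the reactant, C1 is a methylene end, and the other methyl group stays on C4.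

The kind of energy and the level stay the same throughout: electronic energy, at B3LYP-D3(BJ)/def2-SVP; which barrier is the lower is said only for gaps over 1.0 kcal/mol; for either member a barrier is the height above the reactant at its lowest located minimum; the geometries come from the gas phase for both media.

In the gas phase the barrier is 27.3 kcal/mol for the difluoromethyl member and 28.6 kcal/mol for the cyclopropyl member; the difluoromethyl member's is the lower by 1.3 kcal/mol.

In a conductor-like polarizable continuum model of acetonitrile one finds a barrier of 28.4 kcal/mol for the difluoromethyl member and of 30.0 kcal/mol for the cyclopropyl member; between the two lies a gap of 1.6 kcal/mol, the difluoromethyl member being the lower.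

The barriers move by +1.1 kcal/mol for the difluoromethyl member and by +1.4 kcal/mol for the cyclopropyl member between the gas phase and the conductor-like model of acetonitrile; taken as the cyclopropyl member's barrier less the difluoromethyl member's, the gap is +1.3 kcal/mol in the gas phase and +1.6 kcal/mol in the conductor-like model of acetonitrile, a move of 0.3 kcal/mol.

Across 163 counted pairs of 135 reactions in this class, a gap moves by 0.4 kcal/mol in the median where a barrier moves by 0.5 kcal/mol (sizes alone), and by 1.0 kcal/mol or less in eight pairs of ten; where the gap is called in the gas phase, in 91 pairs, the order holds in the conductor-like model of acetonitrile in 85, turns in none and is too close to call in 6; the class's count takes in this pair too.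

Should a further pair of this class come up, take the gap in the gas phase as the estimate of the gap in the conductor-like model of acetonitrile, usually to within 1.0 kcal/mol; against a gap's 0.4 kcal/mol, a barrier's own median move is 0.5 kcal/mol: more, but not twice as much; the 1.0 kcal/mol comes from the spread of the gaps' moves and says nothing of the error of the continuum model.

For this pair the gap's move is 0.3 kcal/mol: within the 1.0 kcal/mol that covers eight cases of ten; the difluoromethyl member has the lower barrier in the gas phase and in the conductor-like model of acetonitrile alike: the order holds.

How often such an estimate holds was counted on some computed cases of the class; for further cases it may hold less often.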